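One bond has to be made and none has to be broken in `C/[N:1]=[C:5](\c1ccc(F)cc1)[N:9]=[N+:3]=[N-:8]>>C[n:1]1[c:5](-c2ccc(F)cc2)[n:9][n:3][n:8]1`: N1-N8 is the new one. The step drawn here, read from left to right, is an azide-tetrazole ring closure. The starting molecule has a carbon-nitrogen double bond, N1 to C5, and an azide group on that same carbon. N1 carries a methyl group. C5 carries a para-fluorophenyl group and the azide chain, which runs from N9 through N3 to N8. As drawn, N3 has a formal positive charge and the end atom N8 a formal negative charge. The two atoms that must meet, N1 and N8, are the ends of a chain of five atoms: N1, C5, N9, N3, N8. The new bond closes that chain into a five-membered ring of four nitrogens and one carbon, with no formal charge left on any atom. In the ring, N1 bears the methyl group and the bond to N8, and C5 keeps the para-fluorophenyl group. C5-N9 gains double-bond character, and N1-C5 and N9-N3 each drop to a single bond. Electronic energies in the gas phase, barriers from the reactant at its lowest located minimum; both levels on geometries from B3LYP-D3(BJ)/def2-SVP. The barrier of this step: 16.7 kcal/mol at M06-2X/def2-TZVP; 13.8 kcal/mol at ωB97M-V/def2-TZVP; the move, -2.9 kcal/mol. The moves of 430 steps computed alike in its class have the median -3.4 kcal/mol; between -3.6 kcal/mol and -2.9 kcal/mol fall eight of ten moves: this step lies at the upper edge of that span. The barrier at ωB97M-V/def2-TZVP of a next step computed alike is estimated by its barrier at M06-2X/def2-TZVP with the class's median added, give or take 0.5 kcal/mol: no fewer than eight of ten counted steps lay within the allowance. Left as they are, this step's two barriers are 2.9 kcal/mol apart; the median puts the sum at 13.3 kcal/mol, a distance of 0.5 kcal/mol: within the allowance. This step is one of the 430 steps counted.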